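Which bonds have to be made and broken in `C[C@@H:7]1[C:3](=O)[CH:9]=[C:6]1C=O>>C/[CH:7]=[C:6](\C=O)[CH:9]=[C:3]=O`? Start with the left side, class. You have a four-membered ring of carbons: C3, C9, C6 and C7. C3 carries the ring's ketone oxygen, C7 carries a methyl group, and C6 carries a formyl group. Now compare the right side. What has gone? C3-C7 breaks, and no new bond forms. The ring is open, and you have a chain.

Three drawn bonds change their character as well. C3-C9 rises to a double bond. C6-C7 rises to a double bond. C9-C6 drops to a single bond. Look at C3 on the right: it now has two double bonds, one to its oxygen and one to C9.

As drawn, from left to right, this step is an electrocyclic ring opening of a cyclobutenone to a vinylketene.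

The saddle point and the minima on both sides of it were optimised at B3LYP-D3(BJ)/def2-SVP, and every other level here is a single point on those structures. That leaves you with three questions. How high is the barrier at each level? Where does the product lie against the reactant? And how many kcal/mol separate one level from another?

Let us fix the convention: unless something else is named, barriers are counted from the reactant at its lowest located minimum and given in electronic energy, in the gas phase, at B3LYP-D3(BJ)/def2-SVP. Start from the optimised structures, where the calculation finds a 24.6 kcal/mol barrier at B3LYP-D3(BJ)/def2-SVP in the gas phase, in electronic energy, above the reactant at its lowest located minimum. The first single point gives a 25.0 kcal/mol barrier at B3LYP/def2-SVP//B3LYP-D3(BJ)/def2-SVP in the gas phase, in electronic energy, above the reactant at its lowest located minimum. The second single point brings a 29.7 kcal/mol barrier at ωB97X-D/def2-SVP//B3LYP-D3(BJ)/def2-SVP in the gas phase, in electronic energy, above the reactant at its lowest located minimum.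

Now turn to the far end of the path, and take the levels in the same order. The optimised minima give a -7.4 kcal/mol reaction energy at B3LYP-D3(BJ)/def2-SVP in the gas phase, in electronic energy, between the reactant and the product, each at its lowest located minimum. From the first single point you get a -7.4 kcal/mol reaction energy at B3LYP/def2-SVP//B3LYP-D3(BJ)/def2-SVP in the gas phase, in electronic energy, between the reactant and the product, each at its lowest located minimum. The second one yields a -2.5 kcal/mol reaction energy at ωB97X-D/def2-SVP//B3LYP-D3(BJ)/def2-SVP in the gas phase, in electronic energy, between the reactant and the product, each at its lowest located minimum.

Back to the barrier, then, and to the shifts against the geometry's own level. What does the dispersion term do to this saddle point? In the calculation, at B3LYP-D3(BJ)/def2-SVP, in electronic energy, the D3(BJ) dispersion term moves the barrier, counted from the reactant at its lowest located minimum, by 0.4 kcal/mol: the two values count as about the same. And the remaining level? From B3LYP-D3(BJ)/def2-SVP to ωB97X-D/def2-SVP//B3LYP-D3(BJ)/def2-SVP the barrier, counted from the reactant at its lowest located minimum, rises by 5.1 kcal/mol; both barriers are in electronic energy in the gas phase.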